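Which bonds have to be made and broken, between which labelled atoms, in the step `CC(=O)[C:4](C)=[N+:9]=[N-:2].COC[C:3]#[N:5]>>COC[C:3]1=[N:5][N:2]=[N:9][C@@:4]1(C)C(C)=O`, and what stands on each side of it?

As drawn, from left to right, this step is a 1,3-dipolar cycloaddition of a diazo compound to a cyano group.

C4-C3 and N2-N5 have to be made, and these two are the new bonds of the product side; as drawn, no bond is lost outright. Between the two sides, C4-N9 drops to a single bond and C3-N5 drops to a double bond. On the left stand two molecules. The diazo compound `CC(=O)[C:4](C)=[N+:9]=[N-:2]` has C4 doubly bonded to N9, which is in turn doubly bonded to the terminal N2; N9 carries a formal positive charge and N2 a formal negative one. C4 bears a methyl group and an acetyl group. The other molecule, `COC[C:3]#[N:5]`, has C3 triply bonded to N5, and C3 bears a methoxymethyl group. On the right stands one neutral molecule, `COC[C:3]1=[N:5][N:2]=[N:9][C@@:4]1(C)C(C)=O`, with a ring of five atoms, three of them nitrogen and two carbon. The ring runs C4, C3, N5, N2, N9 and back to C4. In it C4 has four different partners, and it is drawn with a defined configuration.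

The geometries come from B3LYP-D3(BJ)/def2-SVP and stay the same at both levels; by reaction energy is meant the difference between the separate, relaxed molecules of the two sides; all energies are electronic energies in the gas phase.

The reaction energy of this step is -5.7 kcal/mol at B3LYP-D3(BJ)/def2-SVP, 0.1 kcal/mol at B3LYP-D3(BJ)/def2-TZVP, a shift of +5.8 kcal/mol; the two levels give the reaction energy opposite signs.

Over 64 counted steps of this class, the shift has its median at +4.6 kcal/mol; +3.6 kcal/mol to +6.8 kcal/mol holds eight of ten; this step is not among those counted; it lies inside that span.

As to a further step of the class, its reaction energy at B3LYP-D3(BJ)/def2-SVP plus 4.6 kcal/mol stands for the one at B3LYP-D3(BJ)/def2-TZVP, with a margin of 2.2 kcal/mol, as far as that span reaches from the median; the margin is on the shift between the two levels alone, not on how accurate either level is.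

This step by the rule: -5.7 kcal/mol plus 4.6 kcal/mol comes to -1.1 kcal/mol, against 0.1 kcal/mol at B3LYP-D3(BJ)/def2-TZVP; the two values lie 1.2 kcal/mol apart, inside the margin; without the median shift the two values lie 5.8 kcal/mol apart. B3LYP-D3(BJ)/def2-TZVP puts this step's reaction energy too high: on the same geometries ωB97M-V/def2-TZVP gives -9.2 kcal/mol. In electronic energy the step is therefore downhill, not uphill.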